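`C[C:5]#[N+:7][N-:1]/[C:9](C)=[C:8](/[N+](=O)[O-])[CH3:4]`

H4-C4 has to break and H4-C5 has to form in `C[C:5]#[N+:7][N-:1]/[C:9](C)=[C:8](/[N+](=O)[O-])[CH3:4]>>C/[CH:5]=[N:7]/[N:1]=[C:9](/C)[C:8]([N+](=O)[O-])=[CH2:4]`. H4 starts on C4, a methyl carbon, and ends on C5, the nitrile carbon. The step drawn here, read from left to right, is a [1,6] shift of hydrogen from a methyl group, cis to the dipole on the far carbon of the vinyl group, to the nitrile carbon of an N-vinyl nitrile imine, giving an azine. This shift is one of two rival steps of this nitrile imine, and this calculation does not show it to beat the other, ring closure to a 4H-pyrazole.

Read the reactant along its chain, starting at C5. C5 carries a methyl group and is triple-bonded to N7, which bears a positive formal charge. N7 is joined to N1, which bears a negative formal charge. N1 is joined to C9, which carries a second methyl group and a double bond to C8. C8 holds the nitro group and C4, the third methyl group, and H4 is one of the hydrogens of C4. The chain from C4 to C5 runs through C8, C9, N1 and N7, six atoms counted with both of its ends.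

The drawn product shows what else has to change. C4 becomes a methylene end, and C4-C8 rises to a double bond. C8-C9 drops to a single bond. C9-N1 rises to a double bond. N7-C5, triple in the reactant, is drawn double in the product, and the formal charges on N7 and N1 are gone. C5 now carries the former H4 and keeps its methyl group. The methyl group on C9 stays in place, and the nitro group stays on C8. Reactant and product are isomers.

The path can now be followed from the reactant end, and the atoms to watch are H4, C4 and C5. What follows is electronic energy at B3LYP-D3(BJ)/def2-SVP in the gas phase, with each barrier counted from the minimum at the reactant end of the path, wherever nothing else is named. By bond order is meant the Wiberg bond order in the IAO basis, by charge the IAO charge. Once 25% of the stretch of the path in which the bonds change lies behind, the electronic energy at B3LYP-D3(BJ)/def2-SVP in the gas phase has come to 15.4 kcal/mol above the minimum at the reactant end of the path; H4-C5 measures 1.73 Å (bond order 0.12), H4-C4 measures 1.13 Å (0.82).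

The highest point of the path comes next. Where does the transition state lie? The transition state comes at 49% of the stretch of the path in which the bonds change.

How high does that saddle point stand? The calculation gives a barrier of 21.3 kcal/mol at B3LYP-D3(BJ)/def2-SVP in the gas phase, in electronic energy, above the minimum at the reactant end of the path. Beside it stands a barrier of 24.3 kcal/mol at ωB97M-V/def2-TZVP//B3LYP-D3(BJ)/def2-SVP in the gas phase, in electronic energy, above the minimum at the reactant end of the path.

What lengths do H4-C5 and H4-C4 have at the transition state? Once 49% of the stretch of the path in which the bonds change lies behind, the electronic energy at B3LYP-D3(BJ)/def2-SVP in the gas phase has come to 21.3 kcal/mol above the minimum at the reactant end of the path; H4-C5 measures 1.37 Å (bond order 0.43), H4-C4 measures 1.34 Å (0.49).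

How much of the change in bond order has taken place there? The two forming and breaking bonds have made 47% of their change in bond order at the transition state, on average: by that measure (under 40% early, over 60% late) it is central; where it lies on the way, in per cent of the stretch, is another measure. The path has a single stage.

Beyond the transition state, look again at H4, C4 and C5. Once 76% of the stretch of the path in which the bonds change lies behind, the electronic energy at B3LYP-D3(BJ)/def2-SVP in the gas phase has come to 12.8 kcal/mol above the minimum at the reactant end of the path; H4-C5 measures 1.12 Å (bond order 0.81), H4-C4 measures 1.78 Å (0.10).

The point at 76% of that stretch is not the path's end: its energy stands 28.3 kcal/mol above the minimum at the product end of the path. The step as a whole comes with a -15.5 kcal/mol reaction energy at B3LYP-D3(BJ)/def2-SVP in the gas phase, in electronic energy, between the minima at the two ends of the path. With the geometries unchanged, a better level, ωB97M-V/def2-TZVP, gives this step a reaction energy of -23.4 kcal/mol.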